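On the left of `CC(C)(C)[C:1]#[N+:3][N-:8][CH:7]=[CH2:4]>>CC(C)(C)[C:1]1=[N:3][N:8]=[CH:7][CH2:4]1`, a tert-butyl group sits on C1 and a vinyl group sits on N8. As drawn, from left to right, this step is a 1,5-electrocyclisation of an N-vinyl nitrile imine. Take the reactant atom by atom. C1 carries the tert-butyl group and no hydrogen, and a triple bond ties it to N3. N3 has the formal plus charge and bears nothing beyond C1 and N8. N8 has the formal minus charge and is joined by single bonds to N3 and to C7. C7 is a vinyl carbon with one hydrogen, and a double bond ties it to C4, the methylene end of the chain, with two hydrogens. The open chain runs C1, N3, N8, C7, C4, five atoms in a row, with the tert-butyl group at one end and the methylene at the other. The three methyl groups of the tert-butyl group hold no bond that changes. The two ends of the chain have to meet. C1-C4 forms, joining atoms that are apart in the reactant. C7-C4 drops to a single bond. N8-C7 rises to a double bond. C1-N3 goes from the triple bond of the drawing to a double bond. The product is a neutral five-membered ring with two neighbouring nitrogens in it. In that ring C4 is a methylene between C1 and C7, C1 still carries the tert-butyl group, and C7 still carries its hydrogen. Geometries from B3LYP-D3(BJ)/def2-SVP; on them electronic energies in the gas phase, barriers from the reactant at its lowest located minimum. This step's barrier reads 19.3 kcal/mol at B3LYP/def2-SVP and 17.3 kcal/mol at B3LYP-D3(BJ)/def2-SVP, a move by -2.0 kcal/mol. Its class, 52 steps computed alike, has a median of -1.8 kcal/mol for that change, with eight of ten from -2.0 kcal/mol to -1.2 kcal/mol: this step lies at the lower edge of that span. What to allow for on a next step of this class computed alike: 0.6 kcal/mol around the barrier at B3LYP/def2-SVP with the class's median added, as in eight of ten or more of these steps. For this step too the sum came within the allowance: 17.5 kcal/mol, 0.2 kcal/mol from its barrier at B3LYP-D3(BJ)/def2-SVP; without the median added the miss is 2.0 kcal/mol; this step is one of the 52 steps counted.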